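`C/[CH:6]=[CH:3]/[CH2:9][SiH2:7]c1ccc(F)cc1`

The silicon atom Si7 carries two hydrogens and a fluorophenyl ring, with the fluorine para to silicon, and its fourth bond goes to the methylene carbon C9. C9 is joined to C3, and C3 is double-bonded to C6, which bears one hydrogen and a methyl group. The step is drawn as `C/[CH:6]=[CH:3]/[CH2:9][SiH2:7]c1ccc(F)cc1>>C[C@@H:6]([CH:3]=[CH2:9])[SiH2:7]c1ccc(F)cc1`. As drawn, from left to right, this step is a 1,3-silyl shift of an allylsilane. On the right-hand side Si7 stands on C6, and C3 and C9 make up a terminal vinyl group whose methylene end C9 has kept its two hydrogens. C6 now carries four different groups: the silyl group, the vinyl group, the methyl group and one hydrogen, and the drawing gives it a defined configuration. The fluorophenyl ring and the two hydrogens stay on Si7 in both drawings, and the methyl group stays on C6. Si7 therefore starts on one end of the three-carbon chain C9, C3, C6 and arrives on the other end. Read from the drawing, Si7-C6 forms and Si7-C9 breaks. In the same drawing, C3-C6 drops to a single bond and C9-C3 rises to a double bond.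

Two conventions apply from here on. Unless something else is named, an energy here is an electronic energy at B3LYP-D3(BJ)/def2-SVP in the gas phase, and a barrier is counted from the minimum at the reactant end of the path. Bond orders are Wiberg bond orders in the IAO basis. Along the path the atoms to watch are Si7, C9 and C6. 25% into the stretch of the path in which the bonds change, the electronic energy at B3LYP-D3(BJ)/def2-SVP in the gas phase stands at 38.2 kcal/mol above the minimum at the reactant end of the path; Si7-C6 is 2.55 Å long (bond order 0.09), Si7-C9 is 2.04 Å long (0.63). Where does the transition state lie? The transition state comes at 52% of the stretch of the path in which the bonds change. What do Si7-C6 and Si7-C9 look like at that point? 52% into the stretch of the path in which the bonds change, the electronic energy at B3LYP-D3(BJ)/def2-SVP in the gas phase stands at 48.0 kcal/mol above the minimum at the reactant end of the path; Si7-C6 is 2.30 Å long (bond order 0.28), Si7-C9 is 2.34 Å long (0.27). How far have these two bonds changed in bond order there? The two forming and breaking bonds have made 52% of their change in bond order at the transition state, on average: by that measure (under 40% early, over 60% late) it is central; where it lies on the way, in per cent of the stretch, is another measure. How high is the climb to it? The calculation finds a barrier of 48.0 kcal/mol in electronic energy above the minimum at the reactant end of the path at B3LYP-D3(BJ)/def2-SVP in the gas phase. Next to it stands a barrier of 45.5 kcal/mol in electronic energy above the minimum at the reactant end of the path at ωB97M-V/def2-TZVP//B3LYP-D3(BJ)/def2-SVP in the gas phase. Along the path the bonds change in one stage. Beyond the saddle point, Si7-C6 and Si7-C9 remain the bonds to read. 98% into the stretch of the path in which the bonds change, the electronic energy at B3LYP-D3(BJ)/def2-SVP in the gas phase stands at 24.5 kcal/mol above the minimum at the reactant end of the path; Si7-C6 is 1.96 Å long (bond order 0.78), Si7-C9 is 2.84 Å long (0.05). At 98% of that stretch the path is not yet at its end: the energy there lies 21.2 kcal/mol above the minimum at the product end of the path. The step has a reaction energy of 3.3 kcal/mol in electronic energy between the minima at the two ends of the path at B3LYP-D3(BJ)/def2-SVP in the gas phase.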